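Exam question: how high is the barrier of the step `[C@@]12([C@@H](C(CC[C@@H]1[C@@](C(=O)CC2)([CH:3]=[O:7])C)=C)/C=C/C1C(=O)OCC=1)C.C1C[C@@H](C(=O)[OH:6])[N:1](C1)[C:8]1=[CH:10]COCC1>>[C@@H]1([C@@]2(CCC(=O)[C@]([C@H]2CCC1=C)([C@@H:3]([C@H:10]1COCC/[C:8]1=[N+:1]1/[C@@H](CCC1)C(=O)[O-:6])[OH:7])C)C)/C=C/C1=CCOC1=O`, and what does that figure depend on?

The bond C3-C10 forms, O7-H6 forms as a new bond, and H6-O6 breaks. Beside these, C8-C10 falls to a single bond, N1-C8 becomes double, and C3-O7 becomes a single bond. The substrate supplies C3 and O7; the pyranone proline enamine supplies C10, C8, N1 and H6 on O6. In the product, N1 carries a formal positive charge and O6 a formal negative charge.

The change drawn is an addition of a proline enamine to an aldehyde.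

How high does the saddle point stand, in which kind of energy, and measured from what? For the numbers, energies are gas-phase electronic energy, measured from the separate molecules, unless said otherwise. The source of the structures and energies is OrbMol v2 (a neural network potential). The computation gives a barrier that comes to 9.8 kcal/mol in electronic energy above the separated molecules. The barrier belongs to one initial conformer.

What happens to this figure when the bare electronic energy gives way to free energy? The soft vibrations need a word first: each vibration's entropy is placed between that of a harmonic oscillator and that of a free rotor, the closer to the rotor the softer the vibration, while zero-point energy and enthalpy remain harmonic. The same saddle point then carries a barrier that comes to 28.0 kcal/mol in free energy (1 atm, 298 K, low modes after Grimme) above the separate molecules. Free energy in place of electronic energy lifts the barrier from the separated molecules by 18.2 kcal/mol.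

From where is the barrier counted? Two molecules can be taken apart from each other or as the pair they form, and that choice moves the zero. The second zero gives a barrier that comes to 20.1 kcal/mol in electronic energy above the two partners' complex. From the partners' complex the electronic barrier is 10.3 kcal/mol higher than from the separated molecules. In the other kind of energy, the second zero gives a barrier that comes to 23.5 kcal/mol in free energy above the partners' complex.

Where does the step lead? This step has a reaction energy of 6.2 kcal/mol in electronic energy from one end of the path to the other (counted from the reactants' complex, not from the isolated molecules). The potential aims to copy ωB97M-V/def2-TZVPD. To agree with DFT on steps of this kind, the energy of the saddle point was lowered by three tenths of a kcal/mol. Electronic energies contain no zero-point energy, and a hydrogen moves in this step.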